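The forecaster thought this five-membered ring would throw out sulfur dioxide in one move, with both carbon-sulfur bonds going in a single transition state. The starting material is `CC(C)(C)[C@@H:7]1[CH:5]=[CH:8][CH2:3][S:6]1(=O)=O`, a ring of C7, C5, C8, C3 and S6. S6 carries the two oxygens, C7 carries the tert-butyl group, and C3 is a plain methylene. The products are the diene `[CH2:3]=[CH:8]/[CH:5]=[CH:7]\C(C)(C)C` and sulfur dioxide. Reading the drawings, C7-S6 and C3-S6 break, C7-C5 and C8-C3 rise to double bonds, and C5-C8 drops to a single bond. In the drawn diene the tert-butyl group and C8 lie on the same side of C7-C5.

The forecaster reasoned that the tert-butyl group would matter in two ways. It argued that a carbon-sulfur bond at the more substituted carbon should be the weaker one and should stretch further. C7-S6 was therefore expected to be clearly longer than C3-S6 at the transition state. The forecaster pictured the tert-butyl group turning inward as the ring opened. That turn should push it toward the inner hydrogen on C3 and cost energy right at the transition state. The forecaster judged that this cost would lift the barrier above that of the parent ring. With both bonds partly broken and the diene partly formed, the transition state was expected to be central. The forecaster assumed the step would cost energy overall, and that this would keep the transition state from being early.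

Now to the calculation, starting with the height of the pass. What follows is electronic energy at B3LYP-D3(BJ)/def2-TZVP on geometries from B3LYP-D3(BJ)/def2-SVP in the gas phase wherever nothing else is named, with each barrier counted from the reactant at its lowest located minimum. Getting sulfur dioxide out of this ring meets a barrier of 31.6 kcal/mol in electronic energy above the reactant at its lowest located minimum at B3LYP-D3(BJ)/def2-TZVP//B3LYP-D3(BJ)/def2-SVP in the gas phase. The blind forecast of 38.0 kcal/mol for the barrier in electronic energy above the reactant at its lowest located minimum at B3LYP-D3(BJ)/def2-TZVP//B3LYP-D3(BJ)/def2-SVP in the gas phase was 6.4 kcal/mol too high. The full step, out to the separated diene and sulfur dioxide, carries a reaction energy in electronic energy between the separate, relaxed molecules of the two sides at B3LYP-D3(BJ)/def2-TZVP//B3LYP-D3(BJ)/def2-SVP in the gas phase that comes to 14.8 kcal/mol. The path runs in one stage.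

Next come the two bonds to sulfur, one at a time. On the tert-butyl side, the ring has a C7-S6 distance of 1.87 Å at the reactant end of the path, and the saddle point has a C7-S6 distance of 2.45 Å at the transition state. The forecast of 2.60 Å for C7-S6 was 0.15 Å too long, which counts as a hit. At the methylene end, the ring has a C3-S6 distance of 1.84 Å at the reactant end of the path, and the saddle point has a C3-S6 distance of 2.34 Å at the transition state. The forecast of 2.30 Å for C3-S6 was 0.04 Å too short, which counts as a hit. Side by side, C3-S6 at the transition state, 2.34 Å, is shorter than C7-S6, 2.45 Å.

Distances alone leave open how much bonding remains at the pass. By bond order is meant the Wiberg bond order in the IAO basis, by charge the IAO charge, at B3LYP-D3(BJ)/def2-SVP. The two bonds to sulfur show a bond order of 0.28 for C7-S6 at the transition state and a bond order of 0.33 for C3-S6. Along the carbon chain the saddle point has a bond order of 1.38 for C7-C5, a bond order of 1.39 for C8-C3 and a bond order of 1.49 for C5-C8. The sulfur atom carries 1.89 e on S6 at the reactant end of the path and 1.47 e on S6 at the transition state. The carbon bearing the tert-butyl group carries -0.29 e on C7 at the reactant end of the path and -0.14 e on C7 at the transition state. The methylene carbon carries -0.44 e on C3 at the reactant end of the path and -0.33 e on C3 at the transition state.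

Now the progress of each breaking bond. C7-S6 has made 64% of its change in bond order, and C3-S6 has made 56% of its change in bond order. On average the two breaking bonds stand at 60% of their change in bond order. As for the place of the pass along the path, the blind forecast that the transition state would be central holds: the transition state is central. On the same geometries the more reliable ωB97M-V/def2-TZVP gives this step a barrier of 42.0 kcal/mol and a reaction energy of +20.3 kcal/mol.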